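`O=C[C@@H]1[C@@H](c2ccco2)[C@H:8]2[CH:3]=[CH:1][C@@H:6]1[C:5](=O)[O:7]2`

Let us begin with what the drawing gives us. C8 carries the ring oxygen O7, and C6 carries the carbonyl carbon C5. O7 and C5 are bonded to each other, and that pair forms a bridge between C8 and C6. Next to C6 sits the ring carbon with the aldehyde group, and next to C8 sits the ring carbon with the furyl group. The double bond C1-C3 runs between C6 and C8 on the other side of the bridge. The carbocycle of the reactant has six members.

We write the step on the board: `O=C[C@@H]1[C@@H](c2ccco2)[C@H:8]2[CH:3]=[CH:1][C@@H:6]1[C:5](=O)[O:7]2>>O=[C:5]=[O:7].O=C[C@@H]1[C@@H](c2ccco2)[CH:8]=[CH:3][CH:1]=[CH:6]1`. The step drawn here, read from left to right, is a retro-Diels-Alder loss of carbon dioxide from the bicyclic adduct of a 2-pyrone and an alkene.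

Two bonds break, C6-C5 and C8-O7. C5 and O7 leave as carbon dioxide, and O7-C5 rises to a double bond. In the ring that stays behind, C1-C3 drops to a single bond, while C6-C1 and C3-C8 each rise to a double bond.

What should we look for before any numbers go up? From the structures one would expect a single saddle and one stage, with no intermediate on the way. The forecaster reasoned from the pull toward carbon dioxide and a conjugated ring to a value for the barrier. The forecaster judged C8-O7 the weaker and more polar bond and expected C6-C5 to lag. It reasoned that both bonds would have to be partly cleaved before the new diene could conjugate, so the transition state should be central.

Now we walk along the path. The setting, unless another is named: electronic energy, B3LYP-D3(BJ)/def2-SVP, the gas phase, with a barrier measured from the minimum at the reactant end of the path. By bond order is meant the Wiberg bond order in the IAO basis, by charge the IAO charge.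

Our eyes go to C6-C5 and C8-O7. At 4% of the stretch of the path in which the bonds change, the electronic energy at B3LYP-D3(BJ)/def2-SVP in the gas phase is 9.8 kcal/mol above the minimum at the reactant end of the path, with C6-C5 at 1.53 Å (bond order 0.92), C8-O7 at 1.65 Å (0.80).

Where does the transition state lie? The transition state comes at 52% of the stretch of the path in which the bonds change. On how far the breaking bonds have come by then, the blind forecast that the transition state would be central holds: at the transition state the two breaking bonds stand, on average, at 54% of their change in bond order; under 40% counts as early and over 60% as late, so it is central; the per cent of the stretch measures something else, the place on the way.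

How high is this saddle? The calculation gives a 38.3 kcal/mol barrier at ωB97M-V/def2-TZVP//B3LYP-D3(BJ)/def2-SVP in the gas phase, in electronic energy, above the minimum at the reactant end of the path. On the geometry's own footing the climb comes out as a 31.5 kcal/mol barrier at B3LYP-D3(BJ)/def2-SVP in the gas phase, in electronic energy, above the minimum at the reactant end of the path. The blind forecast of 28.0 kcal/mol for the barrier in electronic energy above the minimum at the reactant end of the path at B3LYP-D3(BJ)/def2-SVP in the gas phase turned out 3.5 kcal/mol too low.

Do the two bonds change one after the other? The blind forecast that C8-O7 would change before C6-C5 along the path holds: along the path C8-O7 changes before C6-C5. C8-O7 reaches half of its change at 38% of the stretch of the path in which the bonds change, and C6-C5 reaches half of its change at 61% of that stretch. As for the shape of the path, the blind forecast that the path would run in one stage holds: along the path the bonds change in one stage.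

Beyond the saddle we return to C6-C5 and C8-O7. At 77% of the stretch of the path in which the bonds change, the electronic energy at B3LYP-D3(BJ)/def2-SVP in the gas phase is 23.3 kcal/mol above the minimum at the reactant end of the path, with C6-C5 at 2.09 Å (bond order 0.25), C8-O7 at 2.37 Å (0.07). The path goes on beyond the point at 77% of that stretch: the energy there is still 31.9 kcal/mol above the minimum at the product end of the path. The calculation closes with a -8.6 kcal/mol reaction energy at B3LYP-D3(BJ)/def2-SVP in the gas phase, in electronic energy, between the minima at the two ends of the path.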